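`COc1ccccc1[C@@H:6]([CH3:7])[O:3][CH:9]=[O:1]`

Look at C6 with me. C6 carries an aryl ring with a methoxy group in the ortho position, the methyl carbon C7, and the oxygen O3 of a formate group. O3 is joined to the formyl carbon C9, and C9 bears the carbonyl oxygen O1. Here is the step as drawn: `COc1ccccc1[C@@H:6]([CH3:7])[O:3][CH:9]=[O:1]>>COc1ccccc1[CH:6]=[CH2:7].[O:3]=[CH:9][OH:1]`.

The step drawn here, read from left to right, is an ester pyrolysis (syn elimination of an acid from a carboxylic or carbonic ester).

What must change? The bond C6-O3 breaks, H7-C7 breaks and H7-O1 forms. C7-C6 rises to a double bond, O3-C9 rises to a double bond, and C9-O1 drops to a single bond. Count the reacting atoms H7, C7, C6, O3, C9 and O1: they form a ring of six atoms in the transition state.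

What would you expect from these structures alone? The forecaster reasoned that the breaking and forming bonds would change in one continuous motion and run as a single stage with no intermediate. It thought the ortho methoxy group should stabilise positive charge developing at the benzylic carbon C6. The forecaster argued that the formate group should take up negative charge. Both effects should let C6-O3 change before H7-O1. The forecaster pictured the saddle point roughly midway between the two ends, with the hydrogen transfer and the carbon-oxygen cleavage both still unfinished there. The same stabilisation at C6 should bring the barrier down somewhat against a simple alkyl formate.

Now walk the path with me. For the numbers, energies are given in electronic energy at B3LYP-D3(BJ)/def2-SVP in the gas phase, unless something else is named, and a barrier is counted from the minimum at the reactant end of the path. Likewise, by bond order is meant the Wiberg bond order in the IAO basis.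

Keep your eye on H7-O1, H7-C7 and C6-O3: at 6% of the stretch of the path in which the bonds change the electronic energy at B3LYP-D3(BJ)/def2-SVP in the gas phase is 14.7 kcal/mol above the minimum at the reactant end of the path, with H7-O1 at 1.98 Å (bond order 0.03), H7-C7 at 1.09 Å (0.91), C6-O3 at 1.68 Å (0.75).

Where does the transition state lie? The transition state comes at 70% of the stretch of the path in which the bonds change. The blind forecast that the transition state would be central holds: judged by how far the bond changes have come at the transition state, 50% on average (under 40% early, over 60% late), the transition state is central; the per cent of the stretch says where it lies on the way, which is another measure.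

How high is it? The calculation gives a 43.5 kcal/mol barrier in electronic energy above the minimum at the reactant end of the path at ωB97M-V/def2-TZVP//B3LYP-D3(BJ)/def2-SVP in the gas phase. Along the path itself you find a 37.8 kcal/mol barrier in electronic energy above the minimum at the reactant end of the path at B3LYP-D3(BJ)/def2-SVP in the gas phase. The blind forecast of 40.0 kcal/mol for the barrier in electronic energy above the minimum at the reactant end of the path at B3LYP-D3(BJ)/def2-SVP in the gas phase came out 2.2 kcal/mol too high.

Do the bonds change together or one after the other? C6-O3 is half changed at 52% of the stretch of the path in which the bonds change; H7-O1 is half changed at 74% of that stretch; H7-C7 is half changed at 73% of that stretch. On the sequence: the blind forecast that C6-O3 would change before H7-O1 along the path has the numbers leaning in its favour: they put C6-O3 ahead, though not by enough on every measure for a firm call. The forecast that the path would run in one stage holds: the path has a single stage.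

Return to H7-O1, H7-C7 and C6-O3 on the other side of the saddle point: at 96% of the stretch of the path in which the bonds change the electronic energy at B3LYP-D3(BJ)/def2-SVP in the gas phase is 19.9 kcal/mol above the minimum at the reactant end of the path, with H7-O1 at 1.00 Å (bond order 0.73), H7-C7 at 1.75 Å (0.10), C6-O3 at 2.34 Å (0.04).

The point at 96% of that stretch is not the path's end: its energy stands 16.5 kcal/mol above the minimum at the product end of the path. Next comes a reaction energy in electronic energy between the minima at the two ends of the path at B3LYP-D3(BJ)/def2-SVP in the gas phase that comes to 3.4 kcal/mol.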